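`CC(C)(C)/[CH:2]=[N+:3](/C)[O-:4].CC(=O)[C:9]#[CH:5]`

Two new bonds form, C2-C5 between two carbons and O4-C9 between oxygen and carbon, and in the same step C2-N3 drops to a single bond while C5-C9 goes from a triple bond to a double bond. The whole change, with the reacting atoms labelled, is `CC(C)(C)/[CH:2]=[N+:3](/C)[O-:4].CC(=O)[C:9]#[CH:5]>>CC(=O)[C:9]1=[CH:5][C@H:2](C(C)(C)C)[N:3](C)[O:4]1`.

One molecule is the nitrone `CC(C)(C)/[CH:2]=[N+:3](/C)[O-:4]`. Its carbon, C2, carries one hydrogen and a tert-butyl group and is double-bonded to N3. N3 bears a formal plus charge, a methyl group and the oxygen O4, and O4 bears a formal minus charge. The two charges sit on neighbouring atoms, and the molecule as a whole is neutral.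

The other molecule is the alkyne `CC(=O)[C:9]#[CH:5]`. Its triple bond stands at the end of the chain. C5 is the terminal carbon and carries one hydrogen. C9 is the inner carbon and carries an acetyl group, joined through the carbonyl carbon. That carbonyl group takes no part in the bond changes as drawn.

The product is `CC(=O)[C:9]1=[CH:5][C@H:2](C(C)(C)C)[N:3](C)[O:4]1`, which has a ring of five atoms. Going round it, the order is O4, N3, C2, C5, C9 and back to O4. Neither formal charge remains in the drawing. The link between N3 and O4 is drawn as a single bond on both sides of the arrow. The tert-butyl group stays on C2, which keeps its hydrogen and is drawn as a stereocentre of one defined hand. The methyl group stays on N3, now a neutral ring nitrogen. C5 keeps its hydrogen, and the acetyl group stays on C9, so it ends up on the ring carbon bonded to O4. The one double bond in the ring lies between C5 and C9.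

This reaction's class has a card, which rests on 34 reactions of our own computing; each is, as drawn, a 1,3-dipolar cycloaddition of a nitrone to an alkyne, and has a path that joins its two ends; all of them vary in the group on the nitrone's carbon and in the group on the triple bond. A barrier counts from the separated molecules; all energies are electronic, at ωB97M-V/def2-TZVP//B3LYP-D3(BJ)/def2-SVP in the gas phase. The card's barriers have a median of 10.7 kcal/mol; eight of ten lie between 8.3 kcal/mol and 14.9 kcal/mol. How far such an estimate carries, the members show: left out in turn and given the median of the others, they are missed by 1.8 kcal/mol on the mean; for 65% of them the estimate lies within two kcal/mol. This reaction's own estimate, made without it, is 10.7 kcal/mol. Calculated, the barrier is 10.8 kcal/mol. This barrier lies inside the span in which eight of ten of the card's barriers lie. The estimate missed by 0.1 kcal/mol, too low; that is smaller than the card's mean error of 1.8 kcal/mol. At the saddle point, for C2-C5 eight of ten of the card's reactions have 2.05 Å to 2.23 Å, the card estimates 2.17 Å, and the calculation gives 2.09 Å; for O4-C9 eight of ten of the card's reactions have 2.03 Å to 2.27 Å, the card estimates 2.11 Å, and the calculation gives 2.35 Å. As judged by how far its bonds have changed, the saddle point is early.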